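`C/[C:4](C[NH:9][CH:3]=O)=[CH:7]\O`

A methyl group and a methylene group sit on C4, a hydroxyl group and one hydrogen sit on C7, and the methylene group leads from C4 to N9, which carries one hydrogen and the formyl carbon C3: `C/[C:4](C[NH:9][CH:3]=O)=[CH:7]\O>>C[C@:4]1([C@@H:7](O)[CH:3]=O)C[NH:9]1`. The steps of one class all share one pattern of changing bonds between the same elements; in this step a carbon-carbon bond forms, a carbon-nitrogen bond forms, a carbon-nitrogen bond breaks and a carbon-carbon double bond becomes a single bond; the members are steps that start from one molecule, taken from two public data sets and computed anew. Of a structure only the changing bonds, and which of them have an atom in common, decide on membership; 10 non-hydrogen atoms is the largest member's size. The reactant is an open-chain molecule that holds an enol and a formamide: C4 and C7 are the two carbons of the enol double bond, N9 is the amide nitrogen, and C3 bears one hydrogen and a doubly bonded oxygen. C3-C7 forms, joining the formyl carbon to the hydroxyl-bearing enol carbon. N9-C4 forms, joining the nitrogen to the methyl-bearing enol carbon. N9-C3 breaks, detaching the formyl carbon from the nitrogen, and C4-C7 drops to a single bond. At the saddle point, C3, C7, C4 and N9 form a ring of four atoms. The product contains a new three-membered ring, an aziridine made up of C4, the methylene carbon and N9. Outside that ring, C4 bears its methyl group and C7, while C7 now bears the aldehyde group of C3; the product is drawn with a defined configuration at C4 and C7. Geometries from B3LYP-D3(BJ)/def2-SVP; on them electronic energies in the gas phase, barriers from the minimum at the reactant end of the path. -1.2 kcal/mol: by so much this step's barrier moves from M06-2X/def2-TZVP, 72.9 kcal/mol, to ωB97M-V/def2-TZVP, 71.7 kcal/mol. Its class, 182 steps computed alike, has a median of -1.1 kcal/mol for that change, with eight of ten from -2.2 kcal/mol to -0.2 kcal/mol: this step lies inside that span. The barrier at M06-2X/def2-TZVP with the class's median added came within 1.1 kcal/mol of the barrier at ωB97M-V/def2-TZVP in eight of ten or more of these steps: allow for as much on a next step of the class. With nothing added this step's barriers at M06-2X/def2-TZVP and at ωB97M-V/def2-TZVP lie 1.2 kcal/mol apart; adding the median gives 71.8 kcal/mol and leaves 0.1 kcal/mol: within the allowance. This step is one of the 182 steps counted.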